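Bonds to make and break, read off the labels of `CC[C@@H]1C[N:3]([Si:5](C)(C)C)[C:4]1=[O:7]>>CC[C@@H]1C[N:3]=[C:4]1[O:7][Si:5](C)(C)C`: Si5-O7 has to be made and Si5-N3 has to be broken. As drawn, from left to right, this step is a 1,3-shift of a silyl group from nitrogen to oxygen. The reactant is a four-membered lactam. Its ring holds N3, the carbonyl carbon C4, a stereocentre bearing an ethyl group and one hydrogen, and a methylene carbon. The stereocentre is the ring carbon joined to C4, and the methylene carbon links it to N3. N3 has three neighbours: C4, the methylene carbon and Si5. Si5 bears three methyl groups, and they stay on silicon on both sides of the drawing. O7 is a carbonyl oxygen, joined to C4 alone. The reacting atoms form the chain Si5, N3, C4, O7, with silicon at one end and oxygen at the other.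

Two further bonds change in the same step. N3-C4, a single bond in the reactant, rises to a double bond. C4-O7 drops to a single bond. Neither of them breaks, and the four-membered ring is drawn intact on both sides. The ethyl-bearing carbon and the methylene carbon take no part in the bond changes, and the stereocentre is drawn unchanged. The product `CC[C@@H]1C[N:3]=[C:4]1[O:7][Si:5](C)(C)C` has the new Si5-O7 bond and a double bond inside the ring between N3 and C4: O7 now bears the silyl group, and N3 is left with C4 and the methylene carbon as its neighbours.

Both barriers are electronic energies in the gas phase, counted from the reactant at its lowest located minimum, on geometries from B3LYP-D3(BJ)/def2-SVP. 38.4 kcal/mol at B3LYP/def2-SVP, 39.3 kcal/mol at B3LYP-D3(BJ)/def2-SVP: this step's barrier moves by +0.9 kcal/mol between the two. Its class, 77 steps computed alike, has a median of +1.0 kcal/mol for that change, with eight of ten from +0.5 kcal/mol to +1.5 kcal/mol: this step lies inside that span. In eight of ten or more of these steps the class's median, added to the barrier at B3LYP/def2-SVP, gave the barrier at B3LYP-D3(BJ)/def2-SVP to within 0.5 kcal/mol: on a next step of the class computed alike allow for that much. Tried on this step: 39.4 kcal/mol expected, 39.3 kcal/mol found at B3LYP-D3(BJ)/def2-SVP: off by 0.1 kcal/mol, inside the allowance.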